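I begin with the drawing: `C[C:1](C/[C:7](C)=[C:2](\C)O)=[O:3]>>C[C:1]12C[C:7]1(C)[C:2](C)(O)[O:3]2`. The forecaster thought of a thermal cycloaddition straight away. In the forecaster's view the enol double bond would add across the ketone carbonyl while the methylene tether would close at the same moment.

I check that against the atoms. C1 carries a methyl group, the oxygen O3 and the methylene. C7 carries a methyl group and the same methylene. C2 carries a methyl group and the hydroxyl. Two bonds form, C1-C7 and C2-O3. C2-C7 drops to a single bond. C1-O3 drops to a single bond. C1 and C7 both sit on that one methylene carbon, so the new C1-C7 bond closes a three-membered ring. The new C2-O3 bond closes a four-membered ring of C1, C7, C2 and O3. The two rings share the C1-C7 edge. That is the whole of what the drawing gives me, and I move on.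

Now the forecaster's reasoning, one step at a time. The forecaster reasoned that both new rings would be costly and that the shared edge would make matters worse. It expected the product to lie well above the reactant. The forecaster argued that a four-centre closure of two pi systems would have no low-energy orbital route in the ground state. It concluded that the reaction should face a steep climb.

Next, the two bonds. The forecaster reasoned that the hydroxyl on C2 would make C7 the nucleophilic end of the enol. It expected the ketone carbon C1 to act as the electrophile. The forecaster reasoned that closing the three-membered ring would force C1 and C7 together at short range. It expected C1-C7 to be fairly well formed at the transition state. The forecaster thought that C2-O3 would rely on an oxygen that became alkoxide-like only once C1 was attacked. It expected that bond to be partly formed and clearly longer than a full single bond.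

Last, the overall look. The forecaster argued that a strongly uphill step should have a transition state resembling the product. It expected both bonds to be substantially developed. The forecaster concluded that the transition state would be late.

I turn to the numbers now, and I settle the convention at once. What follows is electronic energy at B3LYP-D3(BJ)/def2-SVP in the gas phase wherever nothing else is named, with each barrier counted from the minimum at the reactant end of the path.

I take the climb. The calculation gives a 60.8 kcal/mol barrier in electronic energy above the minimum at the reactant end of the path at B3LYP-D3(BJ)/def2-SVP in the gas phase. The blind forecast of 50.0 kcal/mol for the barrier in electronic energy above the minimum at the reactant end of the path at B3LYP-D3(BJ)/def2-SVP in the gas phase was 10.8 kcal/mol too low. The far end of the path comes next, with a 26.2 kcal/mol reaction energy in electronic energy between the minima at the two ends of the path at B3LYP-D3(BJ)/def2-SVP in the gas phase.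

I need the saddle point itself. The optimised structure has a single imaginary frequency of 862i cm-1. Along the path the bonds change in one stage.

I go to the carbon-carbon bond. Its end point comes with a C1-C7 distance of 1.51 Å at the product end of the path. At the saddle point the computed structure has a C1-C7 distance of 1.75 Å at the transition state. The forecast of 1.80 Å for C1-C7 was 0.05 Å too long, which counts as a hit.

I go to the carbon-oxygen bond in the same way. Its end point comes with a C2-O3 distance of 1.45 Å at the product end of the path. The saddle point has a C2-O3 distance of 2.12 Å at the transition state. The forecast of 2.00 Å for C2-O3 was 0.12 Å too short, which counts as a hit.

Distances are settled, and I want electrons next. Bond orders are Wiberg bond orders in the IAO basis and charges are IAO charges. I pair each atom's two values. The oxygen goes from O3 with a charge of -0.41 e at the reactant end of the path to O3 with a charge of -0.63 e at the transition state. The hydroxyl-bearing carbon goes from C2 with a charge of 0.21 e at the reactant end of the path to C2 with a charge of 0.43 e at the transition state. The carbonyl carbon goes from C1 with a charge of 0.39 e at the reactant end of the path to C1 with a charge of 0.35 e at the transition state. The remaining carbon goes from C7 with a charge of -0.10 e at the reactant end of the path to C7 with a charge of -0.16 e at the transition state.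

I count the bonds now. The new pair stands at a bond order of 0.56 for C1-C7 and a bond order of 0.27 for C2-O3. The drawn double bonds stand at a bond order of 1.11 for C2-C7 and a bond order of 1.25 for C1-O3. C1-C7 has covered 60% of the way to its product bond order. C2-O3 has covered 29% of the way to its product bond order. The two forming bonds have made 45% of their change in bond order on average. The step has a synchronicity of 0.65 at the transition state. In the motion across the saddle point, C1-C7 makes up 52% of the stretching of the two forming bonds in the imaginary mode, and C2-O3 makes up 48% of the stretching of the two forming bonds in the imaginary mode.

One question remains, the position of the saddle point on the path. The blind forecast that the transition state would be late does not hold: this is a central transition state.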